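I read the structures before anything else. One reactant is `[O:1]=[CH2:2]`: a carbonyl, O1 double-bonded to C2, with two hydrogens on C2. The other is `[H]/N=[C:9](\[OH:5])[CH3:4]`. Its carbon C9 bears three groups: an imino nitrogen, the methyl carbon C4, and the hydroxyl oxygen O5 with H5 on it. Every reacting atom sits on C9 or next to it, or in the carbonyl.

Now the fork. Channel 2 is `[O:1]=[CH2:2].[H]/N=[C:9](/C)[OH:5]>>[H]/N=[C:9](/C)[O:1][CH2:2][OH:5]`. C2-O5 forms. C9-O1 forms. C9-O5 breaks. C2-O1 drops to a single bond. The reacting atoms make a ring of four, and the product is one molecule, `[H]/N=C(/C)OCO`.

Channel 1 is `[O:1]=[CH2:2].[H]/N=[C:9](\[OH:5])[CH3:4]>>[OH:1][CH2:2][CH3:4].N=[C:9]=[O:5]`. C2-C4 forms. O1-H5 forms. C4-C9 breaks. H5-O5 breaks. C9-O5 rises to a double bond. C2-O1 drops to a single bond. Here the ring has six atoms, and two molecules come out, `CCO` and `N=C=O`.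

What would one expect from the drawings alone? The forecaster reasoned that channel 1 has to give up a plain bond between two carbons. It thought that nothing on the methyl carbon would steady a negative charge there. The forecaster argued that in channel 2 every changing bond involves oxygen, whose lone pairs could hold developing charge. It reasoned that the imino nitrogen could donate into its carbon as the old oxygen departs. The forecaster expected that channel 2 would have the lower barrier, with a wide gap.

I take the saddle points one at a time. A word on the quantities: charges are IAO charges and bond orders are Wiberg bond orders in the IAO basis, at B3LYP-D3(BJ)/def2-SVP on the data set's geometries.

Channel 2, the ring of four. The calculation gives this much: C2-O5 has made 62% of its change in bond order at the transition state of channel 2, and C9-O5 has made 61% of its change in bond order. The remaining new bond: C9-O1 has made 23% of its change in bond order. I commit to that picture: at the transition state of channel 2, C9-O1 is less advanced than C9-O5. The calculation puts a charge of -0.58 e on O1 at the transition state of channel 2 and a charge of 0.39 e on C9.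

Channel 1, the ring of six. On the hydrogen's two bonds: O1-H5 has made 73% of its change in bond order at the transition state of channel 1, and H5-O5 has made 76% of its change in bond order. On the methyl carbon's two bonds: C2-C4 has made 42% of its change in bond order, and C4-C9 has made 44% of its change in bond order. Side by side: at the transition state of channel 1, C2-C4 is less advanced than O1-H5. The methyl carbon is the atom I want to see, and the calculation finds a charge of -0.50 e on C4 at the transition state of channel 1. For both saddle points, the transition state is central in both channels.

Now I need energies, and the convention comes with them: barriers are counted from the separate reactants, each as the data set optimised it on its own; unless something else is named they are given in electronic energy, in the gas phase, at B3LYP-D3/TZVP. The energies are the RGD1 data set's own, at B3LYP-D3/TZVP; the set assigned each saddle point to its reaction with a trained classifier and reports no path followed from any of them at a DFT level; bond orders and charges are ours, at B3LYP-D3(BJ)/def2-SVP on the data set's geometries.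

On which barrier is which: the blind forecast that channel 2 would have the lower barrier holds: the barrier in electronic energy at B3LYP-D3/TZVP in the gas phase (above the separate reactants, each as the data set optimised it on its own) on channel 1, 59.8 kcal/mol, is higher than that on channel 2, 49.7 kcal/mol. The calculation says that the barrier in electronic energy at B3LYP-D3/TZVP in the gas phase (above the separate reactants, each as the data set optimised it on its own) of channel 2 lies 10.1 kcal/mol below that of channel 1. The verdict follows as channel 2 is favoured over channel 1, of the channels that the data set holds from this reactant. On the two product sides, the reaction energy in electronic energy at B3LYP-D3/TZVP in the gas phase (between the molecules of the two sides, each as the data set optimised it on its own) on channel 2, -15.7 kcal/mol, is lower than that on channel 1, -14.6 kcal/mol. On the size of the gap: the blind forecast of 18.0 kcal/mol for the gap by which channel 2 would lie below the other, both barriers taken in electronic energy at B3LYP-D3/TZVP in the gas phase (above the separate reactants, each as the data set optimised it on its own), came out 7.9 kcal/mol too large.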